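All the forecaster could see was the drawn structures, the bonds that change, the level and the medium; it saw no number of the calculation and no geometry of any point along the path. This is the step it looked at: `C=[C:8](C)[C:2](=O)[CH2:6][CH:9]=O>>O=[C:2]=[CH2:6].C=[C:8](C)[CH:9]=O`. Read the labels along the chain. C8 is the alkene carbon that carries the methyl group and the terminal methylene. C8 is joined to the ketone carbon C2, C2 is joined to the methylene carbon C6, and C6 is joined to the aldehyde carbon C9. Two bonds break, C2-C8 and C6-C9, and one bond forms, C8-C9. C6-C2 rises to a double bond. One fragment is the ketene `[CH2:6]=[C:2]=O`, made of C2, its oxygen and C6. The other is the unsaturated aldehyde `C=[C:8](C)[CH:9]=O`, in which C9 is bonded to C8 and the alkene stays in place. The reacting atoms form a ring of four atoms at the transition state: C8, C9, C6 and C2.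

The forecaster reasoned that the step traded two sigma bonds for one sigma bond plus the extra pi bond of the ketene. It thought the ketene an electron-poor cumulene, and it expected the fragmentation to cost energy overall despite the conjugation in the other fragment, which it mistook for a net gain: the alkene is already conjugated with the ketone in the reactant. The forecaster argued that the ring of four atoms would pay a geometric and electronic penalty, with poor overlap along the forming C8-C9 bond. It expected only limited help from the methyl group on C8 and from the ketone next to C6. Because the product side should lie above the reactant, the forecaster expected a late transition state. It expected both breaking bonds to be stretched past their normal lengths at that point. It guessed a figure for the barrier and for each of the two breaking bonds.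

Now the same bonds in the calculation. Start with the link between the methylene carbon and the aldehyde carbon. The computed path runs from C6-C9 at 1.52 Å at the reactant end of the path to C6-C9 at 2.14 Å at the transition state. The forecast of 2.18 Å for C6-C9 was 0.04 Å too long, which counts as a hit. The other breaking bond runs from C2-C8 at 1.50 Å at the reactant end of the path to C2-C8 at 1.79 Å at the transition state. For the bond at the ketone carbon, the forecast of 2.12 Å for C2-C8 was 0.33 Å too long. Side by side, C6-C9 at the transition state, 2.14 Å, is longer than C2-C8, 1.79 Å. The optimised structures have C8-C9 at 1.83 Å at the transition state and C8-C9 at 1.49 Å at the product end of the path for the new bond.

Next come bond orders: the bond orders are of Wiberg's kind, in the IAO basis and the charges are IAO charges, at B3LYP-D3(BJ)/def2-SVP. The saddle point carries C8-C9 with a bond order of 0.54 at the transition state and C2-C8 with a bond order of 0.55. Beside them stand C6-C9 with a bond order of 0.36 and C6-C2 with a bond order of 1.34. C6-C9 stands at 63% of its change in bond order, while C2-C8 stands at 47% of its change in bond order. At the transition state, C2-C8 is less advanced than C6-C9. For the new bond, C8-C9 stands at 52% of its change in bond order at the transition state. The three forming and breaking bonds have made 54% of their change in bond order on average, with a synchronicity of 0.92 at the transition state. The path runs in one stage. As to the look of the transition state, the blind forecast that the transition state would be late does not hold: this is a central transition state.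

The charges at the two ketene carbons come next. The calculation sets C6 with a charge of -0.35 e at the reactant end of the path beside C6 with a charge of -0.44 e at the transition state. For the ketone carbon the pair is C2 with a charge of 0.36 e at the reactant end of the path and C2 with a charge of 0.38 e at the transition state.

Now for the energies: energies are given in electronic energy at ωB97M-V/def2-TZVP//B3LYP-D3(BJ)/def2-SVP in the gas phase, unless something else is named, and a barrier is counted from the minimum at the reactant end of the path. For the whole step the calculation arrives at a reaction energy in electronic energy between the minima at the two ends of the path at ωB97M-V/def2-TZVP//B3LYP-D3(BJ)/def2-SVP in the gas phase that comes to 22.6 kcal/mol. Last comes the height of the climb. On the geometries optimised at B3LYP-D3(BJ)/def2-SVP, the saddle point's and those of the minima on both sides, the barrier in electronic energy above the minimum at the reactant end of the path in the gas phase comes to 77.9 kcal/mol at B3LYP-D3(BJ)/def2-SVP, 81.9 kcal/mol at M06-2X/def2-TZVP and 83.0 kcal/mol at ωB97M-V/def2-TZVP. The blind forecast of 57.0 kcal/mol for the barrier in electronic energy above the minimum at the reactant end of the path at ωB97M-V/def2-TZVP//B3LYP-D3(BJ)/def2-SVP in the gas phase was 26.0 kcal/mol too low.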